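`C=C[C:4]#[N+:2][O-:3].CCS(=O)(=O)[C:9]#[N:6]`

On the drawn structures, a vinyl group sits on C4, the carbon of the nitrile oxide, and an ethylsulfonyl group sits on C9, the carbon of the cyano group: `C=C[C:4]#[N+:2][O-:3].CCS(=O)(=O)[C:9]#[N:6]>>C=C[c:4]1[n:2][o:3][c:9](S(=O)(=O)CC)[n:6]1`. As drawn, from left to right, this step is a 1,3-dipolar cycloaddition of a nitrile oxide to a cyano group. In the nitrile oxide `C=C[C:4]#[N+:2][O-:3]`, C4 is triply bonded to N2, which carries a formal positive charge, and N2 is bonded to O3, which carries a formal negative charge. In the partner `CCS(=O)(=O)[C:9]#[N:6]`, C9 is triply bonded to N6, a terminal nitrogen with no substituent, and is bonded directly to the sulfur atom, which also bears two oxygen atoms and the ethyl group. Two bonds form: C4-N6 joins the carbon of the nitrile oxide to the nitrogen of the cyano group, and O3-C9 joins the oxygen of the nitrile oxide to the carbon of the cyano group. The product `C=C[c:4]1[n:2][o:3][c:9](S(=O)(=O)CC)[n:6]1` has a ring of five atoms, C4, N2, O3, C9 and N6, and carries no formal charge on N2 or O3; the triple bonds C4-N2 and N6-C9 of the reactants are ring bonds there. Each barrier stands above the separated molecules; every barrier here is an electronic energy at B3LYP-D3(BJ)/def2-SVP; every structure stays as optimised in the gas phase; a solvent model changes the energy alone. This step's barrier stands at 3.6 kcal/mol in the gas phase and at 7.5 kcal/mol in a conductor-like polarizable continuum model of acetonitrile: a change of +3.9 kcal/mol. Looking at all 66 counted steps of this class, this change of medium moves the barrier by +3.7 kcal/mol in the median; +2.7 kcal/mol to +5.1 kcal/mol covers eight of ten steps; this step, itself counted, lies within that span. Should a further step of the class come up, the class's rule gives that step's barrier in the conductor-like model of acetonitrile as the one in the gas phase plus 3.7 kcal/mol, the margin being 1.4 kcal/mol (so far does the span reach from its median); the margin takes up the spread of the shift: how near a continuum model comes to a real solvent is another matter. Worked through for this step, 3.6 kcal/mol plus 3.7 kcal/mol equals 7.3 kcal/mol; in the conductor-like model of acetonitrile the calculation finds 7.5 kcal/mol, a distance of 0.2 kcal/mol, inside the margin; had nothing been added, 3.9 kcal/mol would lie between the two.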